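Before any numbers, read the drawn molecules. In the diene `[CH2:8]=[CH:5]/[CH:7]=[CH:4]/F`, the fluorine sits on C4, one end of the four diene carbons C4, C7, C5 and C8, and the other end, C8, is a bare methylene. In the partner `[CH2:3]=[C:6](CO)C(=O)OC`, C6 carries both the ester group and the hydroxymethyl group, and C3 is a bare methylene end. Each molecule offers two ends, so they can meet in two ways. In the ortho pairing, C8-C3 and C4-C6 form, and the carbon with the fluorine ends up next to the carbon with the ester group. In the meta pairing, C8-C6 and C4-C3 form, and C3 ends up between those two carbons.

Each pairing also goes by two names, exo and endo. Four paths start from the same two molecules: exo ortho leads to `COC(=O)[C@@:6]1(CO)[CH2:3][CH2:8][CH:5]=[CH:7][C@@H:4]1F`, endo ortho to `COC(=O)[C@:6]1(CO)[CH2:3][CH2:8][CH:5]=[CH:7][C@@H:4]1F`, endo meta to `COC(=O)[C@:6]1(CO)[CH2:8][CH:5]=[CH:7][C@H:4](F)[CH2:3]1` and exo meta to `COC(=O)[C@:6]1(CO)[CH2:8][CH:5]=[CH:7][C@@H:4](F)[CH2:3]1`. On all four, the reacting atoms form a ring of six atoms at the transition state, and C5-C7 rises to a double bond, while C8-C5, C7-C4 and C3-C6 drop to single bonds.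

Charges are IAO charges and bond orders are Wiberg bond orders in the IAO basis, at B3LYP-D3(BJ)/def2-SVP. What a chemist wants to know is plain. How high is each barrier? Does one pairing or one name come out with the lower barrier? At each transition state, which new bond has come further?

Unless something else is named, an energy here is an electronic energy at ωB97M-V/def2-TZVP on geometries from B3LYP-D3(BJ)/def2-SVP in the gas phase, and a barrier is counted from the separated molecules. Begin with the ortho pairing in its exo form, where the optimised structure has lengths of 2.10 Å for C8-C3 and 2.48 Å for C4-C6 at the transition state of the exo ortho path. That geometry comes with a 17.0 kcal/mol barrier in electronic energy above the separated molecules at ωB97M-V/def2-TZVP//B3LYP-D3(BJ)/def2-SVP in the gas phase on the exo ortho path. Its endo twin shows lengths of 2.03 Å for C8-C3 and 2.58 Å for C4-C6 at the transition state of the endo ortho path. That structure comes with a 17.0 kcal/mol barrier in electronic energy above the separated molecules at ωB97M-V/def2-TZVP//B3LYP-D3(BJ)/def2-SVP in the gas phase on the endo ortho path.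

Turning to the meta pairing, the endo form shows lengths of 2.47 Å for C8-C6 and 2.09 Å for C4-C3 at the transition state of the endo meta path. The calculation places this structure at an 18.3 kcal/mol barrier in electronic energy above the separated molecules at ωB97M-V/def2-TZVP//B3LYP-D3(BJ)/def2-SVP in the gas phase on the endo meta path. The exo form shows lengths of 2.46 Å for C8-C6 and 2.11 Å for C4-C3 at the transition state of the exo meta path. This geometry comes with a 17.9 kcal/mol barrier in electronic energy above the separated molecules at ωB97M-V/def2-TZVP//B3LYP-D3(BJ)/def2-SVP in the gas phase on the exo meta path.

Now set the ortho pair side by side. The barrier in electronic energy above the separated molecules at ωB97M-V/def2-TZVP//B3LYP-D3(BJ)/def2-SVP in the gas phase of the exo ortho path and that of the endo ortho path lie 0.0 kcal/mol apart, which counts as about the same. For these two, the exo ortho path and the endo ortho path lie too close to name a winner. Within the meta pairing, the barrier in electronic energy above the separated molecules at ωB97M-V/def2-TZVP//B3LYP-D3(BJ)/def2-SVP in the gas phase on the endo meta path, 18.3 kcal/mol, and that on the exo meta path, 17.9 kcal/mol, are about the same. Across the two pairings, the barrier in electronic energy above the separated molecules at ωB97M-V/def2-TZVP//B3LYP-D3(BJ)/def2-SVP in the gas phase of the exo ortho path and that of the exo meta path lie 0.9 kcal/mol apart, which counts as about the same. The other cross pair reads differently: going from the endo meta path to the exo ortho path lowers the barrier in electronic energy above the separated molecules at ωB97M-V/def2-TZVP//B3LYP-D3(BJ)/def2-SVP in the gas phase by 1.3 kcal/mol, from 18.3 kcal/mol to 17.0 kcal/mol.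

What sets the transition states apart? In the ortho pairing, C8-C3 joins the two methylene ends, and C4-C6 joins the two substituted carbons. In the meta pairing, each new bond joins a methylene end to a substituted carbon. Which one has come further on each path? At the transition state of the exo ortho path, C4-C6 is less advanced than C8-C3, and at the transition state of the endo ortho path, C8-C3 is further along than C4-C6. C4-C3 is further along than C8-C6 at the transition state of the endo meta path, and at the transition state of the exo meta path, C8-C6 is less advanced than C4-C3. And where do these structures stand along the way from the two molecules to the ring? The transition state is early in all four paths.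

Next, the carbon with the fluorine, in one path from each pairing: the calculation has a charge of 0.17 e on C4 at the transition state of the exo ortho path and a charge of 0.19 e on C4 at the transition state of the endo meta path.

That leaves the product side of each path. In rising order of the reaction energy in electronic energy between the separate, relaxed molecules of the two sides at ωB97M-V/def2-TZVP//B3LYP-D3(BJ)/def2-SVP in the gas phase: the endo meta path, -48.2 kcal/mol, and the exo ortho path, -48.2 kcal/mol, about the same; the exo meta path, -47.1 kcal/mol, and the endo ortho path, -46.2 kcal/mol, about the same.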